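Question: which bonds are made and which are lost in `[CH:7]#[N+:5][CH2-:2].CS/[CH:9]=[CH:8]/C>>CS[C@H:9]1[CH:7]=[N:5][CH2:2][C@@H:8]1C`, what is each molecule, and what stands at the reacting atoms?

The step drawn here, read from left to right, is a 1,3-dipolar cycloaddition of a nitrile ylide to an alkene.

Two bonds have to be made, C7-C9 and C2-C8, and C9-C8 drops to a single bond. The nitrile ylide `[CH:7]#[N+:5][CH2-:2]` has a formal positive charge on N5 and a formal negative charge on its methylene end, C2; its other end, C7, is a carbon with one hydrogen, joined to N5 by a triple bond. The alkene `C/[CH:8]=[CH:9]/SC` is drawn E, with a methylthio group on C9 and a methyl group on C8. The product `CS[C@H:9]1[CH:7]=[N:5][CH2:2][C@@H:8]1C` is a neutral five-membered cyclic imine, its ring made up of C7, N5, C2, C8 and C9. The triple bond of the ylide appears in it as a double bond between C7 and N5, and both formal charges are gone. C9 and C8 are stereocentres in the product, each drawn with a defined configuration.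

A reaction energy here is the product side's energy less the reactant side's, taken between the separate, relaxed molecules of the two sides; throughout this class two molecules become one; everything here is at B3LYP-D3(BJ)/def2-SVP in the gas phase, the geometries and harmonic frequencies too. In electronic energy the reaction energy is -68.6 kcal/mol, with zero-point energy -62.0 kcal/mol: this step's correction comes to +6.6 kcal/mol. Every vibration keeps some energy even at absolute zero, its zero-point energy; where two molecules join, part of their translation and rotation turns into new vibrations, which add to the product side's zero-point energy. Class aside, over 22,029 computed steps in which two molecules become one, none larger than 28 non-hydrogen atoms, +4.5 kcal/mol is the median correction, and from +3.4 kcal/mol to +5.6 kcal/mol lie four in five; for a step whose class is not counted, that gives: electronic reaction energy plus 4.5 kcal/mol, margin 1.1 kcal/mol. That margin comes from the classes counted, most of them cycloadditions, and holds less often outside them. Set apart as this class, 262 counted steps show a median correction of +6.1 kcal/mol, with +5.6 kcal/mol to +6.6 kcal/mol for four in five; the step told here stands at the upper end of that range. The reaction energy with zero-point energy of a further step of this class is estimated by its electronic reaction energy plus 6.1 kcal/mol, the margin being 0.5 kcal/mol, that range's farthest reach from its median; it is the correction's spread that the margin measures: how accurate the reaction energy is at this level is another matter. On this step, by the count of molecules alone, -68.6 kcal/mol plus 4.5 kcal/mol gives -64.1 kcal/mol, 2.1 kcal/mol from the computed -62.0 kcal/mol: outside the count's margin of 1.1 kcal/mol. With the class's median instead, -68.6 kcal/mol plus 6.1 kcal/mol makes -62.5 kcal/mol, 0.5 kcal/mol away from the computed -62.0 kcal/mol, inside the class's margin of 0.5 kcal/mol; here the class's rule comes nearer.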